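Let's start with the ring of five reacting atoms at the saddle point, which you can pick out in the reaction as drawn: `C[C:3](C)=[S+:8][O-:9].COC[C:7]#[CH:5]>>COC[C:7]1=[CH:5][O:9][S:8][C:3]1(C)C`. Follow it round: C3, S8, O9, C5, C7, and back to C3. What do you see at each atom? C3 carries two methyl groups and is double-bonded to S8. S8 bears a positive formal charge and O9 a negative one. In the other molecule, C5 is the end carbon with its hydrogen, and C7 carries the methoxymethyl group. Which bonds are new? C3-C7 forms and O9-C5 forms. C3-S8 drops to a single bond, and C7-C5 is drawn triple on the left and double in the ring on the right.

As drawn, from left to right, this step is a 1,3-dipolar cycloaddition of a sulfine (a thiocarbonyl oxide) to an alkyne.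

Now you have two questions to keep in mind. How high is the barrier, and how far does that number differ from one level to another? The saddle point and the minima on both sides were optimised at B3LYP-D3(BJ)/def2-SVP, and every other level here is a single point on those geometries.

Unless something else is named, barriers are counted from the separated molecules and given in electronic energy, in the gas phase, at B3LYP-D3(BJ)/def2-SVP. At the geometry's own level, the calculation arrives at a 14.2 kcal/mol barrier at B3LYP-D3(BJ)/def2-SVP in the gas phase, in electronic energy, above the separated molecules. And the step as a whole? It comes to a -61.5 kcal/mol reaction energy at B3LYP-D3(BJ)/def2-SVP in the gas phase, in electronic energy, between the separate, relaxed molecules of the two sides.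

Take the same geometries to M06-2X/def2-TZVP. What do you find there? On those geometries you get a 24.7 kcal/mol barrier at M06-2X/def2-TZVP//B3LYP-D3(BJ)/def2-SVP in the gas phase, in electronic energy, above the separated molecules. Put that beside the first number: going from B3LYP-D3(BJ)/def2-SVP to M06-2X/def2-TZVP//B3LYP-D3(BJ)/def2-SVP, in electronic energy in the gas phase, raises the barrier, counted from the separated molecules, by 10.5 kcal/mol. For the whole step, this level has a -48.5 kcal/mol reaction energy at M06-2X/def2-TZVP//B3LYP-D3(BJ)/def2-SVP in the gas phase, in electronic energy, between the separate, relaxed molecules of the two sides.

One level remains, ωB97X-D/def2-SVP. What does it give for this saddle point? You get an 18.9 kcal/mol barrier at ωB97X-D/def2-SVP//B3LYP-D3(BJ)/def2-SVP in the gas phase, in electronic energy, above the separated molecules. Against the geometry's own level, going from B3LYP-D3(BJ)/def2-SVP to ωB97X-D/def2-SVP//B3LYP-D3(BJ)/def2-SVP, in electronic energy in the gas phase, raises the barrier, counted from the separated molecules, by 4.7 kcal/mol. The whole step here comes to a -66.0 kcal/mol reaction energy at ωB97X-D/def2-SVP//B3LYP-D3(BJ)/def2-SVP in the gas phase, in electronic energy, between the separate, relaxed molecules of the two sides.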